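The bonds to settle in `C[N:6](C)[C@@:9]1(COc2ccccc2)[N:7]=[N:3]1>>C[N:6](C)[C:9]COc1ccccc1.[N:7]#[N:3]` are C9-N7 and C9-N3, the two that tie C9 to the nitrogen pair, along with N7-N3 inside that pair. The step drawn here, read from left to right, is a loss of dinitrogen from a diazirine to a carbene.

On the left stands one molecule, `C[N:6](C)[C@@:9]1(COc2ccccc2)[N:7]=[N:3]1`. I read it the way I read a starting material on a page: ring, then what hangs on the ring. The reacting ring has three atoms, C9, N7 and N3, and N7 and N3 are joined by a double bond. C9 is the sole carbon of that ring. It carries four bonds as drawn, two into the ring and two to groups outside it. One outside group is a dimethylamino group, attached through N6, which bears two methyl groups. The other is a phenoxymethyl group: a methylene carbon on C9, then an oxygen, then a benzene ring of six carbons. The oxygen is an ether oxygen, bonded to the methylene carbon and to that benzene ring. The drawing puts a formal charge on none of these atoms.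

Now the changes. C9-N7 and C9-N3 break in the same step. N6-C9 is drawn as a single bond on both sides. The methylene carbon, the oxygen, the benzene ring and the two methyl groups on N6 are drawn the same on both sides.

The right side holds two molecules. One is `[N:7]#[N:3]`, with N7 and N3 joined by a triple bond. The other is `C[N:6](C)[C:9]COc1ccccc1`, where C9 now bears two bonds, to N6 and to the methylene carbon, with the three-membered ring of the left side opened.

Both barriers count from the reactant at its lowest located minimum, at B3LYP-D3(BJ)/def2-SVP, with geometries and harmonic frequencies of that level, as an ideal gas at 298.15 K and 1 atm; in this class one molecule passes through the saddle point. A Gibbs free energy of activation adds to the electronic barrier the changes in zero-point energy, thermal enthalpy and, times minus the temperature, entropy. The barrier goes from 16.3 kcal/mol in electronic energy to 13.9 kcal/mol in free energy: by -2.4 kcal/mol. The entropy term alone comes to -0.9 kcal/mol: a single molecule keeps its translation and nearly all its rotation on the way to the saddle point. In the 53 reactions counted for this class the median correction is -2.1 kcal/mol, four in five from -2.8 kcal/mol to -1.3 kcal/mol; here it lies inside that range. A margin of 0.8 kcal/mol around the electronic barrier less 2.1 kcal/mol took in at least four in five of these reactions: keep it for a further reaction. What the median correction gives here, 14.2 kcal/mol, misses the computed 13.9 kcal/mol by 0.3 kcal/mol: inside the margin.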